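`C[c:2]1oc(=O)[cH:8][cH:9][cH:6]1.OC[C:3]#[CH:4]>>C[C@@:2]12OC(=O)[C@@H:8]([CH:9]=[CH:6]1)[CH:4]=[C:3]2CO`

`C[c:2]1oc(=O)[cH:8][cH:9][cH:6]1.CS[C:3]#[CH:4]>>CS[C:3]1=[CH:4][C@H:8]2C(=O)O[C@:2]1(C)[CH:6]=[CH:9]2`

As drawn, from left to right, either reaction is a Diels-Alder reaction of a 2-pyrone with an alkyne.

The hydroxymethyl member and the methylthio member start from the same pyrone, a ring that holds an oxygen atom and a carbonyl group. A methyl group stands on C2, which is bonded to the ring oxygen. C8 is bonded to the carbonyl carbon, and C6 and C9 link C2 to C8. The partner in each member is a terminal alkyne: C4 carries hydrogen and C3 carries the group that differs. In both members, two bonds form, C8-C4 and C2-C3, and none breaks. C8-C9 and C6-C2 drop to single bonds, C9-C6 rises to a double bond, and C4-C3 drops to a double bond. The one change lies on C3: the hydroxymethyl member has a hydroxymethyl group bound there through its carbon, and the methylthio member has a methylthio group bound there through sulfur. This group stands directly on a reacting atom, at one end of the new bond C2-C3. Each product is a bridged bicyclic lactone with C2 and C8 as bridgeheads, linked by the lactone unit, by C9-C6 and by C4-C3.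

Both levels use one set of geometries, optimised at B3LYP-D3(BJ)/def2-SVP; every barrier below is an electronic energy in the gas phase; at 1.0 kcal/mol or less a gap counts as too close to call; the zero of both barriers is the separated molecules.

At B3LYP/def2-SVP the barrier is 27.9 kcal/mol for the hydroxymethyl member and 26.8 kcal/mol for the methylthio member; the gap is 1.1 kcal/mol, and the lower barrier is the methylthio member's.

The hydroxymethyl member's barrier stands at 17.9 kcal/mol and the methylthio member's at 16.9 kcal/mol at B3LYP-D3(BJ)/def2-SVP, a gap of 1.0 kcal/mol: too close to call.

Going from B3LYP/def2-SVP to B3LYP-D3(BJ)/def2-SVP, the barrier of the hydroxymethyl member moves by -10.0 kcal/mol, that of the methylthio member by -9.9 kcal/mol: the gap (the methylthio member's barrier less the hydroxymethyl member's) goes from -1.1 kcal/mol to -1.0 kcal/mol and so moves by 0.1 kcal/mol.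

Among 533 counted pairs that 315 reactions of the class form, a gap moves by 0.9 kcal/mol in the median where a barrier moves by 9.3 kcal/mol (sizes alone), and by 2.0 kcal/mol or less in eight pairs of ten; among the 329 pairs with a called gap at B3LYP/def2-SVP the order is the same at B3LYP-D3(BJ)/def2-SVP for 238, the other way round for 6 and too close to call for 85; this pair is among those counted.

When a further pair of the class is taken up, the gap at B3LYP-D3(BJ)/def2-SVP is estimated as the gap at B3LYP/def2-SVP, plus or minus 2.0 kcal/mol in eight cases of ten; against a gap's 0.9 kcal/mol, a barrier's own median move is 9.3 kcal/mol: twice as much or more; the 2.0 kcal/mol comes from the spread of the gaps' moves and says nothing of the error of either level.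

Worked on this pair: a move of 0.1 kcal/mol, within the allowance of 2.0 kcal/mol; and the order that is called at B3LYP/def2-SVP cannot be called at B3LYP-D3(BJ)/def2-SVP.

How often such an estimate holds was counted on some computed cases of the class; for further cases it may hold less often.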